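Let us begin with what the forecaster has in front of it: the drawing `C1CNCCC1c1sn[c:2]([O-:9])c1Cc1cc2ccccc2cc1.C[CH2:8][Br:5]>>c1cc2ccccc2cc1Cc1c(sn[c:2]1[O:9][CH2:8]C)C1CCNCC1.[Br-:5]`, the bonds that change, and the setting of the calculation. It has no number from that calculation, and we keep every number off the board for now. Anyone can read the drawing as we do. The substrate has a five-membered ring with sulfur and nitrogen side by side. O9 is bonded to C2 and bears the formal negative charge. C8 is the methylene carbon of the bromoethane and bears the bromine. O9-C8 forms and C8-Br5 breaks.

The change drawn is a substitution of halide by an aryloxide.

Now we follow the forecaster's thinking. The forecaster reasoned that the charge of O9 would be spread over the ring nitrogen and the ring carbons, but it was mistaken about the carbons, as resonance here shares the charge only between O9 and that nitrogen. It reasoned that this oxygen anion would be a weaker nucleophile than a simple alkoxide. The forecaster argued that the charge would have to gather partly on O9 to reach C8, and that this would raise the barrier. The methyl group on C8 should add a small penalty. The tight, collinear saddle point should add a small free-energy increment of its own. For the geometry, the forecaster expected a new carbon-oxygen bond and a stable bromide to give a favourable reaction, though the stabilised nucleophile should limit the driving force. The forecaster pictured a saddle point with both bonds stretched, one partly formed and one partly broken.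

We can now turn to the calculation.

The origin of the energies and geometries is a neural network potential named OrbMol v2.

Here is our convention for energies: values are gas-phase free energy (1 atm, 298 K, Grimme's treatment of low modes), counted from the complex of the two partners, except where stated.

How high is this step? The calculation arrives at a barrier of 15.4 kcal/mol. The blind guess of 17.0 kcal/mol for the barrier proved 1.6 kcal/mol too high. A single starting conformer lies behind the barrier.

Next come the bonds, and we need one definition for them: GFN2-xTB provided charges and Wiberg bond orders.

Take the forming bond. The computed structures give an O9-C8 length of 1.46 Å at the product end of the path, and beside it an O9-C8 distance of 2.06 Å in the transition state. The guess of 2.00 Å for O9-C8 was 0.06 Å too short.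

The saddle point shows O9-C8 with a bond order of 0.31 and O9-C2 with a bond order of 1.34. The second of these is the bond joining the oxygen to the ring.

On the bromine side we write down C8-Br5 with a bond order of 0.53. The distances for this bond are a C8-Br5 distance of 1.98 Å at the reactant end and a C8-Br5 distance of 2.46 Å at the saddle point. The guess of 2.38 Å for C8-Br5 was 0.08 Å too short. The potential aims to copy ωB97M-V with def2-TZVPD.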